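`CS/[CH:2]=[CH:8]/[CH:1]=[CH2:6].COCC[CH:7]=[O:3]`

Start with the ring where the bonds change: six atoms, C2, C8, C1, C6, O3 and C7, in the step `CS/[CH:2]=[CH:8]/[CH:1]=[CH2:6].COCC[CH:7]=[O:3]>>COCC[C@H:7]1[C@@H:2](SC)[CH:8]=[CH:1][CH2:6][O:3]1`. The step drawn here, read from left to right, is a hetero-Diels-Alder reaction of a diene with a heterodienophile.

Left side, partner by partner. `[CH2:6]=[CH:1]/[CH:8]=[CH:2]/SC` is a chain of four carbons, C2, C8, C1 and C6, with double bonds at C2-C8 and C1-C6. The methylthio group stands on C2, and C6 is a methylene end. `COCC[CH:7]=[O:3]` is an aldehyde: C7 carries a double bond to O3 and a methoxyethyl chain.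

Two bonds form. C2-C7 forms and C6-O3 forms. C2-C8 drops to a single bond, C1-C6 drops to a single bond, C7-O3 drops to a single bond, and C8-C1 rises to a double bond. The product `COCC[C@@H:7]1[O:3][CH2:6][CH:1]=[CH:8][C@@H:2]1SC` is a six-membered ring with one oxygen, O3, a double bond at C8-C1, the methylthio group on C2 and the methoxyethyl chain on C7. The saddle point in the calculation is the endo one.

Now the open questions. How high is the barrier of this one saddle point? Counted from where? With which functional on the same geometries, and with what around the molecules?

Convention for these notes: energies are given in electronic energy at ωB97M-V/def2-TZVP//B3LYP-D3(BJ)/def2-SVP in the gas phase and a barrier is counted from the separated molecules, unless something else is named. The calculation gives the step a 27.1 kcal/mol barrier in electronic energy above the separated molecules at ωB97M-V/def2-TZVP//B3LYP-D3(BJ)/def2-SVP in the gas phase.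

From where is that counted? The other zero is the complex that the two molecules form at the reactant end of the path. Here the saddle point has a 27.6 kcal/mol barrier in electronic energy above the complex of the two partners at ωB97M-V/def2-TZVP//B3LYP-D3(BJ)/def2-SVP in the gas phase.

The geometry's own level has the same two zeros. Counted from the complex of the two partners the barrier in electronic energy at B3LYP-D3(BJ)/def2-SVP in the gas phase is 3.2 kcal/mol higher than counted from the separated molecules. One caution: in a basis of this size each partner borrows the other's basis functions once the two are close, which lowers the complex and the transition state by a few kcal/mol against the separated molecules (basis-set superposition).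

Next question: what happens when the geometries stay and the level changes? With the saddle point and the minima on both sides kept as optimised at B3LYP-D3(BJ)/def2-SVP, the barrier in electronic energy above the separated molecules in the gas phase comes to 21.1 kcal/mol at B3LYP-D3(BJ)/def2-SVP, 27.0 kcal/mol at M06-2X/def2-TZVP, 27.0 kcal/mol at ωB97X-D/6-311+G(d,p), 24.8 kcal/mol at ωB97X-D/def2-SVP and 27.1 kcal/mol at ωB97M-V/def2-TZVP.

Now the shifts, one at a time. Going from B3LYP-D3(BJ)/def2-SVP to M06-2X/def2-TZVP//B3LYP-D3(BJ)/def2-SVP, in electronic energy in the gas phase, raises the barrier, counted from the separated molecules, by 5.9 kcal/mol, and going from B3LYP-D3(BJ)/def2-SVP to ωB97X-D/6-311+G(d,p)//B3LYP-D3(BJ)/def2-SVP, in electronic energy in the gas phase, raises the barrier, counted from the separated molecules, by 5.9 kcal/mol. One shift of this kind remains. Going from B3LYP-D3(BJ)/def2-SVP to ωB97X-D/def2-SVP//B3LYP-D3(BJ)/def2-SVP, in electronic energy in the gas phase, raises the barrier, counted from the separated molecules, by 3.7 kcal/mol.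

Last setting to vary: a continuum around the molecules. Going from the gas phase to a conductor-like polarizable continuum model of acetonitrile at B3LYP-D3(BJ)/def2-SVP, in electronic energy, raises the barrier, counted from the separated molecules, by 2.3 kcal/mol, and going from the gas phase to the SMD (solvation model based on density) continuum model of acetonitrile at B3LYP-D3(BJ)/def2-SVP, in electronic energy, raises the barrier, counted from the separated molecules, by 2.1 kcal/mol. The second medium gets the same two models. Going from the gas phase to a conductor-like polarizable continuum model of toluene at B3LYP-D3(BJ)/def2-SVP, in electronic energy, raises the barrier, counted from the separated molecules, by 1.2 kcal/mol, and going from the gas phase to the SMD (solvation model based on density) continuum model of toluene at B3LYP-D3(BJ)/def2-SVP, in electronic energy, raises the barrier, counted from the separated molecules, by 1.4 kcal/mol.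

Where does the step lead?

The step shows a reaction energy that comes to -22.4 kcal/mol in electronic energy between the minima at the two ends of the path at ωB97M-V/def2-TZVP//B3LYP-D3(BJ)/def2-SVP in the gas phase.

The path has a reaction energy that comes to -18.9 kcal/mol in electronic energy between the minima at the two ends of the path at B3LYP-D3(BJ)/def2-SVP in the gas phase.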